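`CO[C:1](C)=[C:8]=O.Fc1cc(F)cc([CH:4]=[O:3])c1>>CO[C@:1]1(C)[C:8](=O)[O:3][C@H:4]1c1cc(F)cc(F)c1`

`CO[C:1](C)=[C:8]=O.FC(F)[CH:4]=[O:3]>>CO[C@@:1]1(C)[C:8](=O)[O:3][C@@H:4]1C(F)F`

The two reactions shown share their class: either one, taken from left to right as drawn, is a [2+2] cycloaddition of a ketene with a carbonyl compound to a beta-lactone.

The single change between the two reactions is the group on C4: the 3,5-difluorophenyl member carries a 3,5-difluorophenyl ring there, the difluoromethyl member a difluoromethyl group. On the left-hand side of each reaction stand two molecules. One is common to both members, the ketene `CO[C:1](C)=[C:8]=O`, in which C1 bears a methoxy group and a methyl group and is double-bonded to C8, and C8 is in turn double-bonded to its oxygen. The other is an aldehyde, `[O:3]=[CH:4]c1cc(F)cc(F)c1` in the 3,5-difluorophenyl member and `[O:3]=[CH:4]C(F)F` in the difluoromethyl member, each with a double bond between C4 and O3 and a hydrogen on C4. On the right-hand side stands one molecule in each member, `CO[C@:1]1(C)[C:8](=O)[O:3][C@H:4]1c1cc(F)cc(F)c1` and `CO[C@@:1]1(C)[C:8](=O)[O:3][C@@H:4]1C(F)F`. This molecule contains a four-membered ring. The ring runs from C1 through C8 and O3 to C4. Two bonds form, C1-C4 and C8-O3. C1-C8 drops to a single bond, and C4-O3 drops to a single bond. C1 and C4 are stereocentres on the right-hand side, each drawn with a defined configuration. The changed group sits directly on C4, an atom whose bonds change, on both sides: on the left C4 is the carbonyl carbon, on the right a ring carbon bonded to C1 and O3. The fluorine atoms of the group stand on the carbon bonded to C4 in the difluoromethyl member and on the two meta carbons of the ring in the 3,5-difluorophenyl member.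

Both reaction energies are defined alike: the difference between the separate, relaxed molecules of the two sides, with the left-hand side subtracted; what is compared throughout is the electronic reaction energy in the gas phase; lower means further towards the negative; at 1.0 kcal/mol or less apart, two reaction energies are too close to call; reactants and products keep the structures optimised at B3LYP-D3(BJ)/def2-SVP, at whichever level their energy is computed. The 3,5-difluorophenyl member's reaction energy at M06-2X/def2-TZVP amounts to -40.1 kcal/mol, the difluoromethyl member's to -45.9 kcal/mol, so that the difluoromethyl member lies 5.8 kcal/mol lower. The 3,5-difluorophenyl member has a reaction energy of -42.5 kcal/mol at ωB97M-V/def2-TZVP, the difluoromethyl member one of -47.6 kcal/mol; the difference comes to 5.1 kcal/mol, and the lower value belongs to the difluoromethyl member. The difluoromethyl member's reaction energy less the 3,5-difluorophenyl member's equals the energy of an exchange on paper, in which the difluoromethyl member's reaction runs forwards and the 3,5-difluorophenyl member's backwards. The step from M06-2X/def2-TZVP to ωB97M-V/def2-TZVP changes the reaction energy of the 3,5-difluorophenyl member by -2.4 kcal/mol and that of the difluoromethyl member by -1.7 kcal/mol; the difference reads -5.8 kcal/mol at M06-2X/def2-TZVP and -5.1 kcal/mol at ωB97M-V/def2-TZVP and so changes by 0.7 kcal/mol. Within the class (461 counted pairs from 357 reactions), signs aside, the median is 1.6 kcal/mol for a reaction energy's shift and 0.3 kcal/mol for a difference's change, and 0.5 kcal/mol bounds the change in eight pairs out of ten; of 388 pairs with a lower member at M06-2X/def2-TZVP, that member is still the lower at ωB97M-V/def2-TZVP in 384, the other one in none, and the call is too close in 4; this pair was itself counted for the class. For a pair of the class that was not counted, no correction is applied: the difference at M06-2X/def2-TZVP is taken over at ωB97M-V/def2-TZVP, and eight times out of ten that misses by 0.5 kcal/mol or less; in 384 of the 388 ranked pairs the lower member stays the same; one reaction energy alone shifts by 1.6 kcal/mol in the median, at least double the 0.3 kcal/mol of a difference; agreement between the two settings is counted; the accuracy of either level is a separate matter. Held against that rule, this pair's difference changes by 0.7 kcal/mol, outside the rule's 0.5 kcal/mol; the ranking is the same both times: the difluoromethyl member lies lower at M06-2X/def2-TZVP and at ωB97M-V/def2-TZVP.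

How often such an estimate holds was counted on some computed cases of the class; for further cases it may hold less often.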